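Which bonds change in `Cc1ccc(/[C:4](=[CH:1]/[CH:7]=[CH2:5])[CH:6]=[CH2:9])cc1>>Cc1ccc([C:4]2=[CH:6][CH2:9][CH2:5][CH:7]=[CH:1]2)cc1`, and what does the calculation give for the barrier of this step? The step drawn here, read from left to right, is a 6 pi electrocyclic ring closure. One new bond has to be made, C5-C9, and no bond has to be broken outright; the other five changes are changes of bond order along one chain of six carbons, C5, C7, C1, C4, C6, C9. The reactant is that open chain with three double bonds, C5-C7, C1-C4 and C6-C9, joined by two single bonds, C7-C1 and C4-C6. C5 and C9 are its two ends, each a methylene end with two hydrogens. C7, C1 and C6 carry one hydrogen each. C4 carries no hydrogen: it bears the para-tolyl group, the one substituent on the chain, with that group's methyl para to C4. As drawn, C6 and C7 stand cis across the C1-C4 double bond. The reacting ends C5 and C9 carry nothing but hydrogen, and the para-tolyl group stands on an inner atom of the chain. In the step, C5-C9 forms and closes the ring. C5-C7 drops to a single bond, C1-C4 drops to a single bond, and C6-C9 drops to a single bond. C7-C1 rises to a double bond, and C4-C6 rises to a double bond. The product holds a new six-membered carbon ring, with C5 and C9 now adjacent methylene groups and C4 now a ring carbon of a double bond, bearing the para-tolyl group. Gas phase, electronic energies, barriers from the reactant at its lowest located minimum; the geometries come from B3LYP-D3(BJ)/def2-SVP. At M06-2X/def2-TZVP this step's barrier is 29.4 kcal/mol, at ωB97M-V/def2-TZVP 29.3 kcal/mol: a move by -0.1 kcal/mol. The class's own record, 171 steps computed alike: a median move of -0.4 kcal/mol, eight of ten from -1.0 kcal/mol to +0.2 kcal/mol: this step lies inside that span. Between M06-2X/def2-TZVP and ωB97M-V/def2-TZVP the class's median move is small, -0.4 kcal/mol: on a next step of this class computed alike it is the allowance that counts: 0.6 kcal/mol around the barrier at M06-2X/def2-TZVP with the median added, as in eight of ten or more of these steps. Tried on this step: 29.0 kcal/mol expected, 29.3 kcal/mol found at ωB97M-V/def2-TZVP: off by 0.3 kcal/mol, inside the allowance.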